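`C[C@H:9]1[CH:3]=[CH:4][CH2:1][N:7]=[N:6]1>>C/[CH:9]=[CH:3]\[CH:4]=[CH2:1].[N:7]#[N:6]`

`Brc1ccc([C@H:9]2[CH:3]=[CH:4][CH2:1][N:7]=[N:6]2)cc1>>Brc1ccc(/[CH:9]=[CH:3]\[CH:4]=[CH2:1])cc1.[N:7]#[N:6]`

The two reactions drawn here belong to one class: read from left to right, each is a retro-Diels-Alder loss of dinitrogen from a 3,6-dihydropyridazine to a diene.

One group differs between the two reactants, the group on C9: a methyl group in the methyl member, a 4-bromophenyl group in the 4-bromophenyl member. The rest of the two drawings is identical. Each reactant is a six-membered ring running C9, C3, C4, C1, N7, N6. The two adjacent nitrogens, N6 and N7, share a double bond, and C3 and C4 share the ring's carbon-carbon double bond. C1 is a methylene carbon, while C9 is a stereocentre bearing one hydrogen and the varied group.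

In both reactions two bonds break, C9-N6 and C1-N7, and the ring opens. No bond forms between atoms that were unconnected. C9-C3 and C4-C1 each rise to a double bond, C3-C4 drops to a single bond, and N7-N6 becomes the triple bond of dinitrogen.

The varied group sits directly on a reacting atom: C9 is one end of the breaking bond C9-N6. C1, at the other breaking bond, carries just its two hydrogens.

The products are dinitrogen and an open-chain diene, with the chain running C9, C3, C4, C1. The varied group stands at the C9 end, the methylene at C1, and the C9-C3 double bond is drawn cis.

The level and the medium stay the same throughout: B3LYP-D3(BJ)/def2-SVP, in the gas phase; each structure is optimised at B3LYP-D3(BJ)/def2-SVP, and the harmonic frequencies are computed on it at the same level; which barrier is the lower is said only for gaps over 1.0 kcal/mol; the two barriers have the same kind of zero: the reactant at its lowest located minimum; the zero-point-corrected energy is the electronic energy plus the zero-point energy of the harmonic vibrations. The methyl member comes to a barrier of 11.9 kcal/mol in electronic energy, the 4-bromophenyl member to one of 8.5 kcal/mol; between the two lies a gap of 3.4 kcal/mol, the 4-bromophenyl member being the lower. The barriers in the zero-point-corrected energy are 9.9 kcal/mol for the methyl member and 6.8 kcal/mol for the 4-bromophenyl member: the two lie 3.1 kcal/mol apart, and the 4-bromophenyl member has the lower barrier. The methyl member's barrier moves by -2.0 kcal/mol from electronic energy to the zero-point-corrected energy, the 4-bromophenyl member's by -1.7 kcal/mol: the gap (the 4-bromophenyl member's barrier less the methyl member's) goes from -3.4 kcal/mol to -3.1 kcal/mol and so moves by 0.3 kcal/mol. With 315 pairs of 253 reactions of this class counted, the sizes of the moves have these medians: 1.8 kcal/mol for a barrier, 0.1 kcal/mol for a gap; for eight of ten gaps the move is 0.3 kcal/mol or less; counted over the 144 pairs whose gap is called in electronic energy: the same order in the zero-point-corrected energy in 131, the other order in none, too close to call in 13; the count takes in this pair too. For a further pair of this class, what the gap is in electronic energy serves as the estimate in the zero-point-corrected energy, and eight of ten stay within 0.3 kcal/mol of that; against a gap's 0.1 kcal/mol, a barrier's own median move is 1.8 kcal/mol: twice as much or more; what is counted is what the change of the kind of energy does to a pair's gap, not the error of the harmonic treatment. For this pair the gap's move is 0.3 kcal/mol: within the 0.3 kcal/mol that covers eight cases of ten; the 4-bromophenyl member has the lower barrier in electronic energy and in the zero-point-corrected energy alike: the order holds.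

How often such an estimate holds was counted on some computed cases of the class; for further cases it may hold less often.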